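The forecaster thought at once of a shift of the carbonyl carbon inside a five-membered lactone. I want to retrace that before I look at any number.

I read the structures myself. The reactant is `[H]/N=[C:6]1/[C:5](=O)O[CH:4]=[C:9]1C`. The product is `C[C:9]([CH:4]1O[C:5]1=O)=[C:6]=N`. In the reactant C5 is bonded to C6, and C4 is bonded to the ring oxygen and to C9. In the product C5, C4 and the oxygen make a ring of three atoms. So C5-C4 forms. C5-C6 breaks. C6-C9 rises to a double bond. C9-C4 drops to a single bond. The four reacting atoms C5, C6, C9 and C4 form a ring of four at the saddle point. That much I can commit to.

Now the forecast. The forecaster reasoned that the small ring of the product would be an uncomfortable home for a carbonyl carbon. It reasoned that the cumulated chain at C6 would cost the conjugation of the reactant. The product should therefore lie well above the reactant in energy. The forecaster inferred that the transition state should look like the product, that is, late. It expected the old bond to C6 to be largely gone and the new bond to C4 to be taking shape. The forecaster thought that the methyl group and the imine nitrogen would help somewhat, but it judged that they could not offset the cost of the small ring. The barrier was expected to be high.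

I turn to the geometry. The calculation gives 1.81 Å for C5-C4 and 2.14 Å for C5-C6 at the transition state. For the new bond, the forecast of 1.95 Å for C5-C4 came out 0.14 Å too long, which counts as a hit. For the old bond, the forecast of 2.05 Å for C5-C6 came out 0.09 Å too short, which counts as a hit.

Next question: how far has each bond come? I need a definition here: by bond order is meant the Wiberg bond order in the IAO basis, by charge the IAO charge, at B3LYP-D3(BJ)/def2-SVP on the data set's geometries. The calculation gives C5-C4 with a bond order of 0.47 at the transition state and C5-C6 with a bond order of 0.29. The two bonds of the chain show C6-C9 with a bond order of 1.42 and C9-C4 with a bond order of 1.31. As shares of the change, C5-C4 has made 49% of its change in bond order, and C5-C6 has made 68% of its change in bond order. I note the mean as well: on average the two forming and breaking bonds stand at 59% of their change in bond order. The calculation also gives a synchronicity of 0.84 at the transition state. On the look of the saddle point: the blind forecast that the transition state would be late does not hold: the saddle point is central.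

Now the energies. A convention comes in here: what follows is electronic energy at B3LYP-D3/TZVP in the gas phase wherever nothing else is named, with each barrier counted from the reactant as the data set optimised it on its own. The energies are the RGD1 data set's own, at B3LYP-D3/TZVP; the set assigned the saddle point to this reaction with a trained classifier and reports no path followed from it at a DFT level; bond orders and charges are ours, at B3LYP-D3(BJ)/def2-SVP on the data set's geometries. How do the two sides compare? The calculation gives a reaction energy of 34.4 kcal/mol in electronic energy at B3LYP-D3/TZVP in the gas phase (between the molecules of the two sides, each as the data set optimised it on its own). How high is the saddle point? The calculation gives a barrier of 86.0 kcal/mol in electronic energy at B3LYP-D3/TZVP in the gas phase (above the reactant as the data set optimised it on its own). For the way back it gives a reverse barrier of 51.6 kcal/mol in electronic energy at B3LYP-D3/TZVP in the gas phase (above the product as the data set optimised it on its own). One verdict remains, on the height: the blind forecast of 55.0 kcal/mol for the barrier in electronic energy at B3LYP-D3/TZVP in the gas phase (above the reactant as the data set optimised it on its own) came out 31.0 kcal/mol too low.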